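Start with the step as drawn: `c1ccc(C[C:5](=[CH2:6])[CH2:3][O:4][C:8]#[N:2])cc1>>c1ccc(C[C:5]([CH2:6][N:2]=[C:8]=[O:4])=[CH2:3])cc1`. The central alkene carbon C5 carries a benzyl group and has two other neighbours. One is C3, a methylene bonded to the oxygen O4. The other is C6, the methylene end of the alkene. O4 sits on the cyano carbon C8, and C8 is triple-bonded to N2. Going from left to right, the new bond N2-C6 forms and O4-C3 breaks. C5-C6 drops to a single bond and C3-C5 rises to a double bond. C8-O4 rises to a double bond and N2-C8 drops to a double bond. At the transition state the reacting atoms form a ring of six atoms.

As drawn, from left to right, this step is a [3,3]-sigmatropic rearrangement of an allylic cyanate or thiocyanate to an isocyanate or isothiocyanate.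

The forecaster expected charge to separate at the transition state, with partial negative charge on the nitrogen end and partial positive charge on the allyl part. It reasoned that the benzyl group on C5 should feed that positive part and ease the climb. The barrier should then stay under that of a plain allyl ether rearrangement. The forecaster reasoned that the step should be strongly favourable, since a weak oxygen-carbon single bond would give way to a strong carbon-oxygen double bond. It also thought the alkene would lose no substitution.

To put energies on all this, energies are given in electronic energy at ωB97M-V/def2-TZVP//B3LYP-D3(BJ)/def2-SVP in the gas phase and a barrier is counted from the reactant at its lowest located minimum, unless something else is named. For the climb, the calculation gives a barrier of 21.1 kcal/mol at ωB97M-V/def2-TZVP//B3LYP-D3(BJ)/def2-SVP in the gas phase, in electronic energy, above the reactant at its lowest located minimum. The blind forecast of 25.0 kcal/mol for the barrier in electronic energy above the reactant at its lowest located minimum at ωB97M-V/def2-TZVP//B3LYP-D3(BJ)/def2-SVP in the gas phase came out 3.9 kcal/mol too high.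

Keeping the geometries and changing the method, the barrier in electronic energy above the reactant at its lowest located minimum in the gas phase, always with the saddle point and the minima on both sides as optimised at B3LYP-D3(BJ)/def2-SVP, comes to 16.3 kcal/mol at B3LYP-D3(BJ)/def2-SVP, 15.0 kcal/mol at B3LYP-D3(BJ)/6-31G(d), 21.1 kcal/mol at ωB97X-D/def2-TZVP and 21.1 kcal/mol at ωB97M-V/def2-TZVP. Set against the method of the geometries, in electronic energy in the gas phase, the change from B3LYP-D3(BJ)/def2-SVP to B3LYP-D3(BJ)/6-31G(d)//B3LYP-D3(BJ)/def2-SVP lowers the barrier, counted from the reactant at its lowest located minimum, by 1.3 kcal/mol. On the same comparison, in electronic energy in the gas phase, the change from B3LYP-D3(BJ)/def2-SVP to ωB97X-D/def2-TZVP//B3LYP-D3(BJ)/def2-SVP raises the barrier, counted from the reactant at its lowest located minimum, by 4.8 kcal/mol.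

Now for where the step leads. The step has a -26.0 kcal/mol reaction energy at ωB97M-V/def2-TZVP//B3LYP-D3(BJ)/def2-SVP in the gas phase, in electronic energy, between the minima at the two ends of the path. A second figure is a -30.5 kcal/mol reaction energy at B3LYP-D3(BJ)/def2-SVP in the gas phase, in electronic energy, between the minima at the two ends of the path. A third is a -26.7 kcal/mol reaction energy at ωB97M-V/def2-TZVP//B3LYP-D3(BJ)/def2-SVP in the gas phase, in electronic energy, between the reactant and the product, each at its lowest located minimum. The blind forecast of -20.0 kcal/mol for the reaction energy in electronic energy between the reactant and the product, each at its lowest located minimum at ωB97M-V/def2-TZVP//B3LYP-D3(BJ)/def2-SVP in the gas phase came out 6.7 kcal/mol too high.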